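`CO[C:5]1=[CH:3][CH2:7]N(C(C)=O)[CH2:6]1>>CO[c:5]1[cH:3][cH:7]n(C(C)=O)[cH:6]1.[H][H]`

`CC(=O)N1[CH2:7][CH:3]=[C:5](C)[CH2:6]1>>CC(=O)n1[cH:7][cH:3][c:5](C)[cH:6]1.[H][H]`

As drawn, from left to right, either reaction is a loss of dihydrogen from a five-membered ring (a 1,4-elimination across the ring).

The ring, its acetyl group and the reacting atoms are the same in the methoxy member and the methyl member. Each reactant is a five-membered ring of one nitrogen and four carbons, C5, C3, C7 and C6, with the acetyl group on the nitrogen and a carbon-carbon double bond between C5 and C3. C7 and C6 are the two ring carbons bonded to the nitrogen; each is a methylene carbon, and the reacting hydrogens are H7 on C7 and H6 on C6. The bonds H7-C7 and C6-H6 break, and H7-H6 forms. In the ring, C3-C5 drops to a single bond, while C7-C3 and C5-C6 each rises to a double bond. The one group that is changed sits on C5: a methoxy group, bound through its oxygen, in the methoxy member, and a methyl group in the methyl member. No forming or breaking bond touches C5. This atom is bonded directly to C6, a carbon that gives up H6, and stands two bonds from C7 by way of C3. The products of each reaction are dihydrogen and a pyrrole that keeps the acetyl group on its nitrogen and the changed group on C5.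

Which barrier is the lower is said only for gaps over 1.0 kcal/mol; no structure is optimised anew for either level: the geometries are those of B3LYP-D3(BJ)/def2-SVP; the kind of energy and the medium stay the same throughout: electronic energy, in the gas phase; either member's barrier starts from the reactant at its lowest located minimum.

At M06-2X/def2-TZVP the barrier is 64.9 kcal/mol for the methoxy member and 62.7 kcal/mol for the methyl member, a gap of 2.2 kcal/mol with the methyl member as the lower.

At ωB97M-V/def2-TZVP, the methoxy member has a barrier of 63.6 kcal/mol and the methyl member one of 61.4 kcal/mol; the gap is 2.2 kcal/mol, and the lower barrier is the methyl member's.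

The change from M06-2X/def2-TZVP to ωB97M-V/def2-TZVP moves the methoxy member's barrier by -1.3 kcal/mol and the methyl member's by -1.3 kcal/mol; the gap, the methyl member's barrier less the methoxy member's, stays at -2.2 kcal/mol: no move, to the tenth.

Over 213 counted pairs, made of 178 reactions of this class, barriers move by 1.1 kcal/mol in the median, gaps by 0.1 kcal/mol, each taken without its sign; in eight of ten pairs the gap moves by 0.2 kcal/mol at most; where the gap is called at M06-2X/def2-TZVP, in 75 pairs, the order holds at ωB97M-V/def2-TZVP in 65, turns in none and is too close to call in 10; this pair is one of those counted.

Where a further pair of the class comes in, carry the gap over from M06-2X/def2-TZVP to ωB97M-V/def2-TZVP unchanged and allow 0.2 kcal/mol, which covers eight cases of ten; against a gap's 0.1 kcal/mol, a barrier's own median move is 1.1 kcal/mol: twice as much or more; what is counted is how the change of level carries through a pair, not the error of either level.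

With 0.0 kcal/mol, the move of this pair's gap lies within the 0.2 kcal/mol that eight of ten keep; the order of the two holds, with the methyl member the lower at M06-2X/def2-TZVP as at ωB97M-V/def2-TZVP.

How often such an estimate holds was counted on some computed cases of the class; for further cases it may hold less often.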